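`N[NH:3][C@H:4](N)[NH:2][CH3:6]`

Notes to self on this fragmentation. Start with the groups. C4 is one carbon with three nitrogens on it: an amino group, N2 and N3. It also carries one hydrogen and is drawn with a defined configuration. N2 carries the methyl carbon C6 and one hydrogen. N3 carries one hydrogen and a further amino group.

The reaction as drawn: `N[NH:3][C@H:4](N)[NH:2][CH3:6]>>[H]/[N:2]=[CH:4]/N.N[NH:3][CH3:6]`.

On the right, C4 keeps its amino group and its hydrogen, and N2 keeps its hydrogen. The other fragment has C6 on N3, with the terminal amino group still in place. So one molecule falls into two. The bonds to follow: C6-N3 forms, C6-N2 breaks, C4-N3 breaks, and C4-N2 rises to a double bond. At the transition state the reacting atoms form a ring of four atoms. Written out in order, that ring runs from N2 to C4, from C4 to N3, from N3 to C6, and from C6 back to N2.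

From the structures one would expect a methyl transfer across such a narrow ring to be costly. The forecaster reasoned that the two nitrogen lone pairs could not reach C6 from opposite sides. It reasoned that the new double bond should pay back part of the cost. The forecaster expected N2 to push its lone pair toward C4 as C4-N3 stretched. That push should make C4-N3 the first bond to loosen. The forecaster reasoned that the departing hydrazine fragment would grow more nucleophilic and would then reach for C6. The methyl jump would be the hard part and should be the event at the saddle. The forecaster pictured a path in two stages under one saddle: a stretch of C4-N3 would come first and the methyl jump would come next. The saddle would stand midway between reactant and product in overall geometric progress.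

Now the path, with two conventions fixed for everything below. To begin with, what follows is electronic energy at B3LYP-D3(BJ)/def2-SVP in the gas phase wherever nothing else is named, with each barrier counted from the minimum at the reactant end of the path. Also, the bond orders are of Wiberg's kind, in the IAO basis. Three of the four changing bonds get numbers along the way, and each point reads the same: the energy, the two bonds at C6, then C4-N3.

Where does the transition state lie? The transition state comes at 40% of the stretch of the path in which the bonds change. What to look at there is the pair of bonds at C6 and the bond C4-N3. 40% into the stretch of the path in which the bonds change, the electronic energy at B3LYP-D3(BJ)/def2-SVP in the gas phase stands at 81.4 kcal/mol above the minimum at the reactant end of the path; C6-N3 is 2.02 Å long (bond order 0.48), C6-N2 is 2.23 Å long (0.44), C4-N3 is 1.58 Å long (0.76).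

How high is this saddle? The climb comes out as an 81.4 kcal/mol barrier in electronic energy above the minimum at the reactant end of the path at B3LYP-D3(BJ)/def2-SVP in the gas phase. Right beside it stands an 84.9 kcal/mol barrier in electronic energy above the minimum at the reactant end of the path at ωB97M-V/def2-TZVP//B3LYP-D3(BJ)/def2-SVP in the gas phase. The blind forecast of 48.0 kcal/mol for the barrier in electronic energy above the minimum at the reactant end of the path at B3LYP-D3(BJ)/def2-SVP in the gas phase was 33.4 kcal/mol too low.

Now the place of the saddle. The blind forecast that the transition state would be central holds: judged by how far the bond changes have come, the transition state is central.

Do the two breaking bonds change together or one after the other? C6-N2 reaches half of its change at 35% of the stretch of the path in which the bonds change, and C4-N3 reaches half of its change at 63% of that stretch. At the transition state, C4-N3 is less advanced than C6-N2. The blind forecast that C4-N3 would change before C6-N2 along the path does not hold: along the path C4-N3 lags behind C6-N2. As for the shape of the whole path, the forecast that the path would run in two stages does not hold: the path runs in one stage.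

Next, follow the same three bonds onward and look at where each stands at the close of the stretch. 100% into the stretch of the path in which the bonds change, the electronic energy at B3LYP-D3(BJ)/def2-SVP in the gas phase stands at 21.2 kcal/mol above the minimum at the reactant end of the path; C6-N3 is 1.45 Å long (bond order 1.01), C6-N2 is 2.72 Å long (0.01), C4-N3 is 2.15 Å long (0.14). At 100% of that stretch the path is not yet at its end: the energy there lies 24.0 kcal/mol above the minimum at the product end of the path. The calculation gives a reaction energy in electronic energy between the minima at the two ends of the path at B3LYP-D3(BJ)/def2-SVP in the gas phase that comes to -2.8 kcal/mol.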